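`CCO[C:1]1=[CH:8][C:6](=O)[C@H:2]1C#N`

No bond has to be made and one has to be broken: C6-C2 breaks in the reaction `CCO[C:1]1=[CH:8][C:6](=O)[C@H:2]1C#N>>CCO/[C:1]([CH:8]=[C:6]=O)=[CH:2]\C#N`. As drawn, from left to right, this step is an electrocyclic ring opening of a cyclobutenone to a vinylketene. The reactant contains a four-membered carbon ring made up of C1, C8, C6 and C2, joined in that order. C8-C1 is the ring's double bond as drawn. C1 carries an ethoxy group through its oxygen atom, and C8 carries one hydrogen. C6 is the ketone carbon of the ring: it bears a doubly bonded oxygen and is joined by single bonds to C8 and C2. C2 is the saturated ring carbon, and it bears one hydrogen and a cyano group. With four different substituents, C2 is a stereocentre, and the reactant is drawn with a defined configuration there. The ethoxy-bearing C1 and the cyano-bearing C2 are neighbours in the ring, and the ketone carbon C6 is the other ring neighbour of C2.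

One sigma bond of the ring is lost: C6-C2 breaks, which separates the ketone carbon from the carbon that bears the cyano group. C6-C8 rises to a double bond, C1-C2 rises to a double bond, and C8-C1 drops to a single bond. The product is an open chain. New in it are the ketene unit, in which C8 is doubly bonded to C6 and C6 to its oxygen, and the alkene unit between C1 and C2, drawn with the ethoxy and cyano groups cis to each other. The stereocentre at C2 is gone.

Counted from the minimum at the reactant end of the path; in this class one molecule passes through the saddle point; all at B3LYP-D3(BJ)/def2-SVP, geometries and harmonic frequencies too, as an ideal gas at 298.15 K and 1 atm. A Gibbs free energy of activation adds to the electronic barrier the changes in zero-point energy, thermal enthalpy and, times minus the temperature, entropy. 14.1 kcal/mol in electronic energy, 12.9 kcal/mol in free energy: a correction of -1.2 kcal/mol. 96 reactions counted for the class: a median correction of -1.4 kcal/mol, four in five between -2.0 kcal/mol and -1.0 kcal/mol; here it lies inside that range. For a further reaction of the class: its electronic barrier less 1.4 kcal/mol, margin 0.6 kcal/mol: enough in at least four of five counted reactions. 14.1 kcal/mol less 1.4 kcal/mol leaves 12.7 kcal/mol; computed: 12.9 kcal/mol; the gap, 0.2 kcal/mol, lies inside the margin.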